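In `c1cc([C@H:4]2[N:9]=[CH:6][CH2:5]2)ccn1>>c1cc(/[CH:4]=[N:9]/[CH:6]=[CH2:5])ccn1`, how far does C5-C4 stretch at the transition state, and what does that stretch cost? As drawn, from left to right, this step is a four-electron ring opening of a 1-azetine. The drawn reactant holds a four-membered ring made of C4, N9, C6 and C5. C4 carries one hydrogen and a pyridine ring, attached through the carbon opposite the pyridine nitrogen. C5 is a methylene group, and C6 bears one hydrogen and is doubly bonded to N9. Reading across to the open chain, one bond has to go and no new connection between atoms appears: C5-C4 breaks. The other three changes are changes of order between atoms that stay joined. C5-C6 rises to a double bond, N9-C4 rises to a double bond and C6-N9 drops to a single bond. The product is a chain that runs from the methylene end through C6 and N9 to C4, which still holds the pyridine ring.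

In what follows, charges are IAO charges and bond orders are Wiberg bond orders in the IAO basis, at B3LYP-D3(BJ)/def2-SVP. Does the breaking bond carry the change alone, or have the three changes of order started with it? Where between reactant and product does the transition state lie? And do the two carbons that part take up charge as they separate?

The optimised structures place C5-C4 at 1.57 Å at the reactant end of the path and C5-C4 at 2.10 Å at the transition state. The breaking bond shows a bond order of 0.57 for C5-C4. The other two single bonds of the ring carry a bond order of 1.31 for C5-C6 and a bond order of 1.27 for N9-C4. The double bond drawn in the ring carries a bond order of 1.63 for C6-N9. Returning to the ring bond that breaks, C5-C4 stands at 44% of its change in bond order. As for the position along the path, the transition state is central, and the path has a single stage. The methylene carbon carries -0.29 e on C5 at the reactant end of the path and -0.34 e on C5 at the transition state. The carbon bearing the pyridine ring carries 0.01 e on C4 at the reactant end of the path and 0.03 e on C4 at the transition state.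

That leaves the cost. Here, energies are given in free energy (harmonic, 1 atm) at M06-2X/def2-TZVP//B3LYP-D3(BJ)/def2-SVP in the gas phase, unless something else is named, and a barrier is counted from the reactant at its lowest located minimum. The calculation assigns the ring opening a barrier in free energy (harmonic, 1 atm) above the reactant at its lowest located minimum at M06-2X/def2-TZVP//B3LYP-D3(BJ)/def2-SVP in the gas phase that comes to 29.2 kcal/mol. And where does the step end? The computed step closes with a reaction energy of -11.3 kcal/mol in free energy (harmonic, 1 atm) between the separate, relaxed molecules of the two sides at M06-2X/def2-TZVP//B3LYP-D3(BJ)/def2-SVP in the gas phase.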